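Student: In `Nc1nc(O)c[nH]1`, what happens along the path when the ring hydrogen moves over to the neighbouring carbon?

Start with what the drawing shows. The labelled reaction is `Nc1n[c:2](O)[cH:5][nH:4]1>>NC1=N[C@H:2](O)[C-:5]=[NH+:4]1`. The ring has five atoms. C5 carries the hydrogen H5 and is bonded to the ring nitrogen N4, which carries a hydrogen of its own. Next to C5 stands C2, which bears the hydroxyl group and is bonded to the other ring nitrogen. The carbon between the two nitrogens bears the amino group. In the product `NC1=N[C@H:2](O)[C-:5]=[NH+:4]1`, the former H5 stands on C2, so C2 has four single bonds, C5 is drawn with a negative formal charge and N4 with a positive one. Two bonds to hydrogen change: C2-H5 forms and C5-H5 breaks. The reacting atoms C2, C5 and H5 make a ring of three atoms at the transition state.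

What would one expect from this alone? The forecaster reasoned that only one hydrogen migrates between neighbouring carbons, so the path should have a single transition state and should run in one stage. The forecaster argued that the cyclic conjugation of the reactant would be destroyed when C2 becomes tetrahedral. It reasoned that the product would carry separated charges, with a poorly delocalised negative charge on C5. The forecaster thought that the overlap in the bridging arrangement would be poor. The forecaster concluded that the barrier should be very large and that the product should lie high above the reactant. The forecaster inferred that the transition state should therefore be late. It expected C5-H5 to loosen before C2-H5 builds up.

Now walk the path. Two conventions are needed: what follows is electronic energy at B3LYP-D3(BJ)/def2-SVP in the gas phase wherever nothing else is named, with each barrier counted from the minimum at the reactant end of the path, and bond orders are Wiberg bond orders in the IAO basis and charges are IAO charges.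

Look at where H5 stands relative to its two carbons near the start of the stretch. The calculation finds that 2% into the stretch of the path in which the bonds change, the electronic energy at B3LYP-D3(BJ)/def2-SVP in the gas phase stands at 32.2 kcal/mol above the minimum at the reactant end of the path; C2-H5 is 1.82 Å long (bond order 0.05), C5-H5 is 1.13 Å long (0.89).

Next, look at the same two distances beyond the top of the profile. There the calculation finds that 76% into that stretch the energy stands at 61.5 kcal/mol; C2-H5 is 1.16 Å long (bond order 0.75), C5-H5 is 1.73 Å long (0.14).

How high is the top between these points? The calculation gives a barrier of 64.0 kcal/mol in electronic energy above the minimum at the reactant end of the path at B3LYP-D3(BJ)/def2-SVP in the gas phase. On the same geometries the second method gives a barrier of 60.0 kcal/mol in electronic energy above the minimum at the reactant end of the path at ωB97M-V/def2-TZVP//B3LYP-D3(BJ)/def2-SVP in the gas phase. On the height, the blind forecast of 70.0 kcal/mol for the barrier in electronic energy above the minimum at the reactant end of the path at B3LYP-D3(BJ)/def2-SVP in the gas phase came out 6.0 kcal/mol too high.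

Where on the stretch does the top lie? According to the calculation, the transition state comes at 55% of the stretch of the path in which the bonds change. On its position, the blind forecast that the transition state would be late holds: judged by how far the bond changes have come, the transition state is late.

Do the two bonds to H5 change one after the other? The calculation says that C5-H5 is half changed at 43% of the stretch of the path in which the bonds change, and that C2-H5 is half changed at 46% of that stretch. At the saddle point itself, C5-H5 and C2-H5 are about equally far along at the transition state. On the sequence, the blind forecast that C5-H5 would change before C2-H5 along the path stays open: the calculation does not settle it.

Last comes the shape of the path as a whole, and here the forecast that the path would run in one stage holds: along the path the bonds change in one stage.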